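Look at the drawing with me: `C/[C:7](c1ccc(C#N)cc1)=[S+:3]\[O-:6].N#C[C:9]#[C:5]C#N>>C[C@@:7]1(c2ccc(C#N)cc2)[S:3][O:6][C:5](C#N)=[C:9]1C#N`. What sits on the reacting atoms? C7 carries a methyl group and a 4-cyanophenyl ring and is double-bonded to S3, S3 carries O6, and each of the two alkyne carbons, C9 and C5, carries a cyano group. Two bonds form, C7-C9 and O6-C5, and the product has a five-membered ring made of C7, S3, O6, C5 and C9.

Now make one change: put a pentafluorophenyl ring in place of the 4-cyanophenyl ring, and you have `C/[C:7](=[S+:3]\[O-:6])c1c(F)c(F)c(F)c(F)c1F` as the partner of the same alkyne. Where does the change sit? On C7 itself, the atom that takes on the new bond to C9.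

What would you expect from the structures alone? The forecaster reasoned that the 4-cyanophenyl ring could lie coplanar with the carbon-sulfur double bond and should lose that conjugation as C7 turned tetrahedral. It thought the two ortho fluorines would push the pentafluorophenyl ring out of that plane already in the reactant, and it reasoned that this ring would have only weak conjugation to give up. The forecaster concluded that the pentafluorophenyl member would have the lower barrier, and it guessed a size for the gap.

Now for the energies: barriers are counted from the separated molecules; unless something else is named they are given in electronic energy, in the gas phase, at ωB97M-V/def2-TZVP//B3LYP-D3(BJ)/def2-SVP. The blind forecast that the pentafluorophenyl member would have the lower barrier does not hold: the barrier in electronic energy above the separated molecules at ωB97M-V/def2-TZVP//B3LYP-D3(BJ)/def2-SVP in the gas phase for the pentafluorophenyl member, 18.1 kcal/mol, is higher than that for the 4-cyanophenyl member, 16.8 kcal/mol. On the size of the gap, the blind forecast of 1.5 kcal/mol for the gap by which the pentafluorophenyl member would lie below the other, both barriers taken in electronic energy above the separated molecules at ωB97M-V/def2-TZVP//B3LYP-D3(BJ)/def2-SVP in the gas phase, came out 2.8 kcal/mol too large. In the calculation, the barrier in electronic energy above the separated molecules at ωB97M-V/def2-TZVP//B3LYP-D3(BJ)/def2-SVP in the gas phase of the 4-cyanophenyl member lies 1.3 kcal/mol below that of the pentafluorophenyl member.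

What does each transition state look like? By bond order is meant the Wiberg bond order in the IAO basis, by charge the IAO charge, at B3LYP-D3(BJ)/def2-SVP. The bond to ask about is C7-C9, on the atom with the changed group, and then O6-C5. The two members are about the same in the share of its change in bond order that C7-C9 has made, the share of its change in bond order that O6-C5 has made, the charge on C7, the charge on O6, the charge on C9 and the charge on C5, all at the transition state. Where on the path do they stand? The transition state is early in both members.

Where does the step end? The reaction energy in electronic energy between the separate, relaxed molecules of the two sides at ωB97M-V/def2-TZVP//B3LYP-D3(BJ)/def2-SVP in the gas phase for the 4-cyanophenyl member, -49.3 kcal/mol, is lower than that for the pentafluorophenyl member, -48.0 kcal/mol. The calculation closes with a second pair of barriers, where the barrier in electronic energy above the separated molecules at B3LYP-D3(BJ)/def2-SVP in the gas phase for the pentafluorophenyl member, 8.8 kcal/mol, and that for the 4-cyanophenyl member, 8.3 kcal/mol, are about the same.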